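`O=C[C:7](=[CH2:4])[CH2:8][S:2][C:9]#[N:3]>>O=C[C:7]([CH2:4][N:3]=[C:9]=[S:2])=[CH2:8]`

`C1CC1[C:7](=[CH2:4])[CH2:8][S:2][C:9]#[N:3]>>C1CC1[C:7]([CH2:4][N:3]=[C:9]=[S:2])=[CH2:8]`

Read from left to right, both reactions drawn here are of one class: each is a [3,3]-sigmatropic rearrangement of an allylic cyanate or thiocyanate to an isocyanate or isothiocyanate.

One group separates the two structures: C7 bears a formyl group in the formyl member and a cyclopropyl group in the cyclopropyl member. Each reactant is an allylic thiocyanate, in which C7 is double-bonded to the methylene carbon C4 and single-bonded to the methylene carbon C8, and C8 carries the thiocyanate chain S2, C9, N3. In both reactions the N3-C4 bond forms and the S2-C8 bond breaks. C7-C4 drops to a single bond, C8-C7 rises to a double bond, C9-S2 rises to a double bond, and the triple bond N3-C9 becomes a double bond. The varied group stands on C7, which neither gains nor loses a bond and is directly bonded to C4 and C8, the two carbons that do. Each product is an allylic isothiocyanate, with N3 bonded to C4, a double bond between C7 and C8, and the varied group on C7.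

Either member's barrier starts from the reactant at its lowest located minimum; the level B3LYP-D3(BJ)/def2-SVP and the gas phase hold for every barrier here; both kinds of energy rest on the geometries computed at B3LYP-D3(BJ)/def2-SVP, and the harmonic frequencies are computed there too; a gap is called only where it is larger than 1.0 kcal/mol; zero-point-corrected means that the zero-point energy of the harmonic vibrations is added to the electronic energy.

The formyl member comes to a barrier of 20.1 kcal/mol in electronic energy, the cyclopropyl member to one of 18.6 kcal/mol: the cyclopropyl member has the lower one, by 1.5 kcal/mol.

In the zero-point-corrected energy the calculation gives 19.7 kcal/mol for the formyl member and 18.2 kcal/mol for the cyclopropyl member; between the two lies a gap of 1.5 kcal/mol, the cyclopropyl member being the lower.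

From electronic energy to the zero-point-corrected energy the formyl member's barrier moves by -0.4 kcal/mol and the cyclopropyl member's by -0.4 kcal/mol: taken as the cyclopropyl member's barrier less the formyl member's, the gap is -1.5 kcal/mol before the change and after, no move to the tenth.

Across 206 counted pairs of 148 reactions in this class, 1.1 kcal/mol is the median size of a barrier's move and 0.2 kcal/mol that of a gap's; eight of ten gaps move by 0.3 kcal/mol or less; of the 141 pairs whose gap is called in electronic energy, the order is kept in the zero-point-corrected energy by 138, turned round by none and too close to call for 3; this pair is one of those counted.

For a further pair of this class, the gap in the zero-point-corrected energy is estimated as the gap in electronic energy, plus or minus 0.3 kcal/mol in eight cases of ten; a barrier by itself moves by 1.1 kcal/mol in the median, at least twice as far as a gap (0.2 kcal/mol); how true the harmonic treatment is lies outside these numbers.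

This pair's own move of the gap, 0.0 kcal/mol, lies within the 0.3 kcal/mol of eight in ten; the cyclopropyl member has the lower barrier in electronic energy and in the zero-point-corrected energy alike: the order holds.

How often such an estimate holds was counted on some computed cases of the class; for further cases it may hold less often.

With the geometries unchanged, a better level, ωB97M-V/def2-TZVP, gives electronic barriers of 27.9 kcal/mol for the formyl member and 27.0 kcal/mol for the cyclopropyl member.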